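Read as drawn, the case is this: `COC(=O)[CH:7]=[N+:2]=[N-:6].COC[CH:3]=[S:8]>>COC[C@@H:3]1[N:6]=[N:2][C@@H:7](C(=O)OC)[S:8]1`. An ester group sits on C7 and a methoxymethyl group on C3, and each of these two carbons also bears one hydrogen. On the left, N2 carries a formal positive charge and N6 a formal negative one; on the right, neither nitrogen carries a charge. The step drawn here, read from left to right, is a 1,3-dipolar cycloaddition of a diazo compound to a thiocarbonyl group. Of the two molecules, partner A is `COC(=O)[CH:7]=[N+:2]=[N-:6]`, which bears N2, N6 and C7, and partner B is `COC[CH:3]=[S:8]`, which bears C3 and S8. Two bonds form, C7-S8 and N6-C3, and the product ring has five atoms: C3, N6, N2, C7 and S8. C7-N2 drops to a single bond, and so does S8-C3, while N2-N6 is drawn double on both sides. Three questions stay open. Do the two new bonds grow in one movement, or does one of them run ahead? Which partner gives up electrons? What does it cost to bend each partner into its shape at the saddle point?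

By bond order is meant the Wiberg bond order in the IAO basis, by charge the IAO charge, at B3LYP-D3(BJ)/def2-SVP. The reacting atoms form a ring of five atoms in the calculation, with C7-S8 at 2.46 Å and N6-C3 at 2.15 Å at the transition state. How far has each new bond come? The optimised structure has a C7-S8 bond order of 0.33 and an N6-C3 bond order of 0.35. The two forming bonds have made 35% of their change in bond order on average, and N6-C3 and C7-S8 are about equally far along at the transition state. Along the path C7-S8 and N6-C3 change together, and the path has a single stage. The multiple bonds of the two partners show a C7-N2 bond order of 1.29 at the transition state, an S8-C3 bond order of 1.53 and an N2-N6 bond order of 2.28. Where does this point lie between the two ends of the path? In the calculation, the saddle point is early. As for the electrons, partner A has given up 0.14 e of charge at the transition state, and partner B has taken up 0.14 e of charge at the transition state.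

Energies come next. What follows is free energy (harmonic, 1 atm) at PBE0-D3(BJ)/def2-TZVP on geometries from B3LYP-D3(BJ)/def2-SVP in the gas phase wherever nothing else is named, with each barrier counted from the separated molecules. How high is the climb? The calculation gives a barrier in free energy (harmonic, 1 atm) above the separated molecules at PBE0-D3(BJ)/def2-TZVP//B3LYP-D3(BJ)/def2-SVP in the gas phase that comes to 18.3 kcal/mol. As for the cost of bending, the electronic distortion energy of partner B at B3LYP-D3(BJ)/def2-SVP in the gas phase, 5.3 kcal/mol, is smaller than that of partner A, 16.3 kcal/mol. The 16.3 kcal/mol of electronic energy to distort partner A, the 5.3 kcal/mol of electronic energy to distort partner B and the electronic interaction energy of -18.7 kcal/mol between them add up to the barrier of 2.9 kcal/mol in electronic energy above the separated molecules at B3LYP-D3(BJ)/def2-SVP in the gas phase. Where does the step end? The new ring has C7-S8 at 1.84 Å at the product end of the path and N6-C3 at 1.47 Å. The step closes with a reaction energy of -14.1 kcal/mol in free energy (harmonic, 1 atm) between the separate, relaxed molecules of the two sides at PBE0-D3(BJ)/def2-TZVP//B3LYP-D3(BJ)/def2-SVP in the gas phase.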